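Look at what sits on the two ring carbons that give up hydrogen in this drawing: a dimethylamide group on one and hydrogen alone on the other: `CN(C)C(=O)[C@@H:11]1[CH:9]=[CH:10][CH2:6][CH:2]=[CH:8]1>>CN(C)C(=O)[c:11]1[cH:9][cH:10][cH:6][cH:2][cH:8]1.[H][H]`. As drawn, from left to right, this step is a loss of dihydrogen from a cyclohexa-1,4-diene to an arene.

C11 carries H11 and the carbonyl carbon of the dimethylamide group, whose nitrogen holds two methyl groups. C6 carries H6 and one further hydrogen, with no other substituent. The ring has six carbons. C11 and C6 are linked through C9 and C10 on one side and through C8 and C2 on the other, and the two drawn double bonds are C9-C10 and C2-C8. C9 and C8 are therefore the alkene carbons next to C11, and C10 and C2 are the alkene carbons next to C6. Each of these four alkene carbons bears one hydrogen, and the dimethylamide group is the only substituent on the ring.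

Two bonds break in this step: H11-C11 and C6-H6. One bond forms: H11-H6, which joins one hydrogen from each of the two ring carbons. The amide group appears nowhere in the list of changing bonds: its carbon-oxygen and carbon-nitrogen bonds are drawn the same on both sides of the arrow. Within the ring, C11-C9, C11-C8, C10-C6 and C6-C2 gain double-bond character, while C9-C10 and C2-C8 lose double-bond character. What is new in the product is the benzene ring: C11 now bears the dimethylamide group and no hydrogen, C6 bears a single hydrogen, and H11 and H6 leave as dihydrogen.

The geometries come from B3LYP-D3(BJ)/def2-SVP; the barriers, electronic energies in the gas phase, count from the reactant at its lowest located minimum. From M06-2X/def2-TZVP to ωB97M-V/def2-TZVP this step's barrier goes from 50.9 kcal/mol to 50.0 kcal/mol: by -0.9 kcal/mol. In its class, 73 steps computed alike, the same change comes to -0.7 kcal/mol in the median and to between -0.9 kcal/mol and -0.4 kcal/mol in eight of ten: this step lies at the lower edge of that span. A next step of this class computed alike: its barrier at M06-2X/def2-TZVP plus the class's median, give or take 0.3 kcal/mol, is what to expect at ωB97M-V/def2-TZVP: it held in eight of ten or more of these steps. Tried on this step: 50.2 kcal/mol expected, 50.0 kcal/mol found at ωB97M-V/def2-TZVP: off by 0.2 kcal/mol, inside the allowance.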